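Let's begin with what the forecaster could see: the structures, the bonds that change, the level and the medium. What could it not see? Any number from the calculation. You start from the same place. Here is the reaction as drawn: `C[S@:6]([CH2:9][CH:4]=[CH2:7])=[N:5]S(=O)(=O)c1cccc(Cl)c1>>C[S:6][N:5](S(=O)(=O)c1cccc(Cl)c1)[CH2:7][CH:4]=[CH2:9]`. The step drawn here, read from left to right, is a [2,3] rearrangement of an allyl sulfilimine to an N-allyl sulfenamide.

Read the left side with me. S6 carries a methyl group, the allyl chain through C9 and a double bond to N5, and N5 bears the arylsulfonyl group. On the right, N5 is bonded to S6, to the sulfonyl sulfur and to C7. Which bonds must change? C7-N5 forms and C9-S6 breaks. C7-C4 and S6-N5 each drop to a single bond, and C4-C9 rises to a double bond.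

What barrier would you guess from these structures alone? The forecaster reasoned that the sulfonyl group should make N5 a poorer attacker of C7. It argued that sulfur should let go of C9 readily because the C9-S6 bond would be long and weak. It thought that cyclic shifts of this kind should have low barriers. The forecaster concluded that these opposing influences would settle at one figure for the barrier. And the lengths? It expected C7-N5 to stay outside its final length at the transition state and C9-S6 to stretch past its long starting value. The forecaster expected the energy released in the step to pull the transition state toward the reactant. It thought the coupling of bond forming and breaking should keep the transition state near the middle. The forecaster concluded that the transition state would be central.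

Now to the calculation. The transition state has a single imaginary frequency of 230i cm-1, and the path has a single stage. Watch the imaginary mode for a moment: of the stretching of the two forming and breaking bonds in the imaginary mode, C7-N5 makes up 60%.

Take the new bond. It finishes with C7-N5 at 1.47 Å at the product end of the path. Step back along the path and you meet C7-N5 at 2.40 Å at the transition state. The forecast of 2.25 Å for C7-N5 is 0.15 Å shorter than the calculated value and counts as a hit.

What about the bond to sulfur? The path opens with C9-S6 at 1.88 Å at the reactant end of the path. The stretched form is C9-S6 at 2.42 Å at the transition state. The forecast of 2.45 Å for C9-S6 is 0.03 Å longer than the calculated value and counts as a hit.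

How high is the climb? Unless the sentence names something else, read every energy as electronic energy at ωB97M-V/def2-TZVP on geometries from B3LYP-D3(BJ)/def2-SVP in the gas phase and every barrier as measured from the reactant at its lowest located minimum. On the geometries optimised at B3LYP-D3(BJ)/def2-SVP, the saddle point's and those of the minima on both sides, the barrier in electronic energy above the reactant at its lowest located minimum in the gas phase comes to 14.9 kcal/mol at B3LYP-D3(BJ)/def2-SVP, 17.0 kcal/mol at B3LYP/6-31G(d), 21.4 kcal/mol at M06-2X/6-311+G(d,p), 24.6 kcal/mol at M06-2X/def2-TZVP and 25.5 kcal/mol at ωB97M-V/def2-TZVP. The blind forecast of 18.0 kcal/mol for the barrier in electronic energy above the reactant at its lowest located minimum at ωB97M-V/def2-TZVP//B3LYP-D3(BJ)/def2-SVP in the gas phase lies 7.5 kcal/mol under the calculated value. The step as a whole comes with a -16.5 kcal/mol reaction energy at ωB97M-V/def2-TZVP//B3LYP-D3(BJ)/def2-SVP in the gas phase, in electronic energy, between the reactant and the product, each at its lowest located minimum.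

Now the look of the transition state. By bond order is meant the Wiberg bond order in the IAO basis, by charge the IAO charge, at B3LYP-D3(BJ)/def2-SVP. Sulfur and nitrogen carry a charge of 0.87 e on S6 at the reactant end of the path and a charge of -0.95 e on N5. The transition state has a charge of 0.58 e on S6 at the transition state and a charge of -0.84 e on N5. The two bonds that form and break stand at a C7-N5 bond order of 0.24 and a C9-S6 bond order of 0.41. Within the allyl chain you find a C4-C9 bond order of 1.40 and a C7-C4 bond order of 1.58. How far have the two bonds come? C7-N5 has made 25% of its change in bond order, and C9-S6 has made 51% of its change in bond order. The two forming and breaking bonds have made 38% of their change in bond order on average. The blind forecast that the transition state would be central does not hold: the transition state is early.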